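`C[Si](C)(C)C/[CH:7]=[CH:2]\[O:8][CH2:4][CH:9]=[CH2:3]`

Bond bookkeeping to start: C7-C3 forms and O8-C4 breaks. The other four bonds only shift their order. C2-O8 rises to a double bond and C4-C9 rises to a double bond, while C7-C2 drops to a single bond and C9-C3 drops to a single bond.

The reactant is `C[Si](C)(C)C/[CH:7]=[CH:2]\[O:8][CH2:4][CH:9]=[CH2:3]`, an allyl vinyl ether with a trimethylsilylmethyl group on C7. Reading along the chain: C7, C2, O8, C4, C9, C3. The two ends of that chain are C7 and C3, the atoms that get joined. The product is `C[Si](C)(C)C[C@@H:7]([CH2:3][CH:9]=[CH2:4])[CH:2]=[O:8]`. There C2 and O8 make up an aldehyde, C7 is a stereocentre carrying the silylmethyl group, and the allyl unit hangs on C7 through C3, so the terminal alkene carbon is now C4.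

At the saddle point the reacting atoms form a ring of six atoms, and its shape is a boat. The saddle point and the minima on both sides were optimised at B3LYP-D3(BJ)/def2-SVP; the other levels are single points on those structures.

Note to self on conventions: energies are given in electronic energy at B3LYP-D3(BJ)/def2-SVP in the gas phase, unless something else is named, and a barrier is counted from the reactant at its lowest located minimum.

Questions for these notes. How high is the barrier at the level of the geometries? What does going to each of the other levels do to that number, and by how much?

Shifts before totals, one level at a time. Keeping the basis set and swapping the functional: in electronic energy in the gas phase, the change from B3LYP-D3(BJ)/def2-SVP to PBE0-D3(BJ)/def2-SVP//B3LYP-D3(BJ)/def2-SVP raises the barrier, counted from the reactant at its lowest located minimum, by 3.9 kcal/mol. For the remaining level, the calculation shows that in electronic energy in the gas phase, the change from B3LYP-D3(BJ)/def2-SVP to ωB97X-D/6-311+G(d,p)//B3LYP-D3(BJ)/def2-SVP raises the barrier, counted from the reactant at its lowest located minimum, by 5.3 kcal/mol.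

Now the barriers themselves, in the same order of levels: with the saddle point and the minima on both sides kept as optimised at B3LYP-D3(BJ)/def2-SVP, the barrier in electronic energy above the reactant at its lowest located minimum in the gas phase comes to 29.8 kcal/mol at B3LYP-D3(BJ)/def2-SVP, 33.7 kcal/mol at PBE0-D3(BJ)/def2-SVP and 35.1 kcal/mol at ωB97X-D/6-311+G(d,p).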